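The forecaster thought at once of a cycloaddition in which a four-carbon diene unit adds across a double bond. The structures as drawn allow that reading: partner A is `[CH2:1]=[CH:4][C:5](=[CH2:2])Cl`, which bears C1, C2, C4 and C5, and partner B is `[CH2:3]=[C:9](F)C(=O)OC`, which bears C3 and C9. In the product, `COC(=O)[C@:9]1(F)[CH2:3][CH2:1][CH:4]=[C:5](Cl)[CH2:2]1`, a six-membered ring holds all six labelled carbons. C1-C3 and C2-C9 are the two new bonds. C9 carries the fluorine and the ester group, C3 is a plain methylene end, and the chlorine stands on C5, the neighbour of C2.

From these substituents the forecaster reasoned toward the two lengths. It reasoned that the bond to the unsubstituted methylene carbon of the alkene would be the more developed one at the saddle point. The contact at the carbon bearing fluorine and ester was expected to stay longer, and the forecaster argued that building a fully substituted centre there should hold it back. The forecaster thought also that the position of C2 next to the chlorine-bearing carbon should add to this delay. On the barrier, the forecaster judged that the diene would be only weakly activated. It reasoned that the doubly substituted alkene carbon should make the approach harder than for a simple acrylate. On the position of the saddle point, the forecaster pictured long forming bonds and a diene that would still keep its pattern of double bonds. It argued, however, that the uneven bond formation and a partial pyramidalisation of the termini should move the structure along the path, and its guess was a central transition state.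

The geometry comes first. In the calculation the reacting atoms form a ring of six atoms at the transition state, in the endo arrangement, with the ester carbonyl group s-cis to the C3-C9 double bond, and the path runs in one stage. The optimised saddle point has a C1-C3 distance of 2.11 Å at the transition state. For this contact, the forecast of 2.15 Å for C1-C3 is 0.04 Å longer than the calculated value and counts as a hit. The other new bond, at the carbon with fluorine and ester, appears with a C2-C9 distance of 2.41 Å. The forecast of 2.45 Å for C2-C9 is 0.04 Å longer than the calculated value and counts as a hit. At the end of the path the ring shows a C1-C3 distance of 1.54 Å at the product end of the path and a C2-C9 distance of 1.55 Å.

The height of the saddle point needs a convention: energies are given in electronic energy at ωB97M-V/def2-TZVP//B3LYP-D3(BJ)/def2-SVP in the gas phase, unless something else is named, and a barrier is counted from the separated molecules. At the level of the geometry, the climb can be split into what it costs to deform each molecule and what their contact returns: the 19.5 kcal/mol of electronic energy to distort partner A, the 9.9 kcal/mol of electronic energy to distort partner B and the electronic interaction energy of -17.9 kcal/mol between them add up to the barrier of 11.5 kcal/mol in electronic energy above the separated molecules at B3LYP-D3(BJ)/def2-SVP in the gas phase. The single-point energy on the same geometry yields a barrier in electronic energy above the separated molecules at ωB97M-V/def2-TZVP//B3LYP-D3(BJ)/def2-SVP in the gas phase that comes to 19.1 kcal/mol. As to the height, the blind forecast of 18.5 kcal/mol for the barrier in electronic energy above the separated molecules at ωB97M-V/def2-TZVP//B3LYP-D3(BJ)/def2-SVP in the gas phase lies 0.6 kcal/mol under the calculated value and counts as a hit. The ring closure as a whole comes with a reaction energy of -50.3 kcal/mol in electronic energy between the separate, relaxed molecules of the two sides at ωB97M-V/def2-TZVP//B3LYP-D3(BJ)/def2-SVP in the gas phase.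

What remains is how far the bonding has changed at the saddle point. Here charges are IAO charges and bond orders are Wiberg bond orders in the IAO basis, at B3LYP-D3(BJ)/def2-SVP. The forming bonds show a C1-C3 bond order of 0.44 at the transition state and a C2-C9 bond order of 0.25. On the same analysis, C1-C3 stands at 43% of its change in bond order, and C2-C9 stands at 26% of its change in bond order. Within the diene unit the analysis finds a C1-C4 bond order of 1.47, a C5-C2 bond order of 1.54 and a C4-C5 bond order of 1.33. For the pair of new bonds, the two forming bonds have made 35% of their change in bond order on average. Concerning the place of the saddle point on the path, the blind forecast that the transition state would be central does not hold: the transition state is early.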